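How far along its path does the saddle point of this step lie, and where does the step stand among others of its class?

At the reactant end of the path, before any bond has started to change, there is one molecule, and the step as drawn, with the reacting atoms labelled, is `COC(=O)[C@@:9]12C[C@H](NC(C)=O)[C@@H:5]([CH:1]=[CH:7]1)[O:3][C:2]2=O>>COC(=O)[C:9]1=[CH:7][CH:1]=[CH:5][C@@H](NC(C)=O)C1.O=[C:2]=[O:3]`. As drawn, from left to right, this step is a retro-Diels-Alder loss of carbon dioxide from the bicyclic adduct of a 2-pyrone and an alkene.

The reactant is a bicyclic compound with C9 and C5 as its bridgeheads. Three bridges of two atoms each join these carbons. One is C7 and C1, bound by a carbon-carbon double bond, each with one hydrogen. One is C2 and O3, with C2 attached to C9, O3 attached to C5, and a carbonyl oxygen on C2. The third is a methylene group on C9 and, on C5, a ring carbon that bears the acetamido group. C9 has no hydrogen: its fourth substituent is the methyl ester group, attached through the ester's carbonyl carbon. C5 bears one hydrogen. The ester group thus stands directly on one reacting bridgehead, and the acetamido group stands one carbon away from the other.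

Two bonds break, C9-C2 and C5-O3. No bond forms between atoms that were apart in the reactant. The fragment of C2, O3 and the carbonyl oxygen leaves as carbon dioxide, `O=[C:2]=[O:3]`. In that fragment O3-C2 rises to a double bond. On the ring side, C9-C7 rises to a double bond, C1-C5 rises to a double bond, and C7-C1 drops to a single bond. What is left is `COC(=O)[C:9]1=[CH:7][CH:1]=[CH:5][C@@H](NC(C)=O)C1`. Its ring is a six-membered carbocycle. The two double bonds of that ring are joined through C7-C1. The ester group now stands on C9, one end of this diene, while C5, at the other end, keeps its hydrogen and stays next to the carbon with the acetamido group. The methylene group and the carbon with the acetamido group keep their bonds as drawn, and they link C9 and C5 in the product ring.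

A bond's progress is the share made of its change in Wiberg bond order from end to end of the path; the energies, electronic, in the gas phase, at B3LYP-D3(BJ)/def2-SVP, count from the minimum at the reactant end of the path. The barrier comes to 26.6 kcal/mol, the reaction energy to -16.4 kcal/mol. The saddle point has C9-C2 at 1.79 Å (bond order 0.59) and C5-O3 at 2.18 Å (bond order 0.27). On the mean the two breaking bonds have come 53% of their way at the saddle point; the 246 steps of its class computed alike show a median of 54%, eight of ten between 53% and 55%: this step lies at the lower edge of that span, within a point of its end. Up to a reaction energy of -9.5 kcal/mol, their median, these steps make up the more downhill half, with saddle points at a median of 54%; the other half at 54%: within a point of each other: in this class the two halves do not part; this step is of the more downhill half. Three classes, computed alike and ordered by their median reaction energies, each with that median and, behind it, the median of how far the bonds have come at its saddle points: 204 steps of the kind a 1,3-dipolar cycloaddition of an azide to an alkyne: -66.6 kcal/mol, 22%; this step's own class, 246 steps: -9.5 kcal/mol, 54%; 98 steps of the kind a loss of carbon dioxide from a 1,3,4-oxadiazol-2(3H)-one to a nitrile imine: +38.4 kcal/mol, 69%. Over the steps of this step's class the bond in C9-C2's place is the further along at the saddle point in 0 of every 100, the one in C5-O3's place in 100; in 0 the two are level or no call can be made; in this step C5-O3 is the further along. Eight of ten or more of the steps of this step's class keep within one point of its median; allow for as much on a next step of the class. On the same geometries the more reliable ωB97M-V/def2-TZVP gives this step a barrier of 34.0 kcal/mol and a reaction energy of -11.7 kcal/mol.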